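Groups first, as drawn in `C/[N+:2]([CH2-:4])=[CH:3]/C#N.CC(=O)[C:8](C)=[CH2:5]>>CC(=O)[C@:8]1(C)[C@H:3](C#N)[N:2](C)[CH2:4][CH2:5]1`: a cyano group and one hydrogen sit on C3, and an acetyl group and a methyl group sit on C8. The step drawn here, read from left to right, is a 1,3-dipolar cycloaddition of an azomethine ylide to an alkene. The ylide `[CH2-:4]/[N+:2](C)=[CH:3]\C#N` has a chain of three atoms, C3, N2 and C4. Its middle atom N2 bears a methyl group and a formal plus charge; it is double-bonded to C3 and single-bonded to C4, a methylene end with a formal minus charge. The alkene `[CH2:5]=[C:8](C)C(C)=O` has its double bond between C8 and C5, and C5 is a methylene end with two hydrogens. The product `CC(=O)[C@@:8]1(C)[CH2:5][CH2:4][N:2](C)[C@H:3]1C#N` carries no formal charges. It is a pyrrolidine, a saturated ring of five atoms with one nitrogen. Two bonds form: C3-C8, joining the cyano-bearing carbon to the carbon with the acetyl and methyl groups, and C4-C5, joining the two methylene carbons. C8-C5 drops to a single bond. In the product, N2 is a neutral amine nitrogen with three single bonds, to C3, to C4 and to its methyl group. C3 and C8 are stereocentres in the product as drawn. One set of geometries, optimised at B3LYP-D3(BJ)/def2-SVP, serves both levels; electronic energies in the gas phase are used throughout; each reaction energy is taken between the separate, relaxed molecules of the two sides. This step's reaction energy is -55.3 kcal/mol at M06-2X/def2-TZVP and -60.1 kcal/mol at ωB97M-V/def2-TZVP; the shift is -4.8 kcal/mol. Within the class, over 449 counted steps, the median shift is -4.5 kcal/mol and eight of ten fall between -5.3 kcal/mol and -3.6 kcal/mol; this step, one of those counted, lies inside that span. On a further step of the class, its reaction energy at M06-2X/def2-TZVP less 4.5 kcal/mol stands for the one at ωB97M-V/def2-TZVP, allowing 0.9 kcal/mol, as far as that span reaches from the median; the margin is on the shift between the two levels alone, not on how accurate either level is. Applied to this step, the rule turns -55.3 kcal/mol into -59.8 kcal/mol (less 4.5 kcal/mol), against -60.1 kcal/mol at ωB97M-V/def2-TZVP; 0.3 kcal/mol apart, inside the margin.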